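`FC(F)[C:8]#[N+:5][S-:3].C/[CH:1]=[N:2]/c1ccc(F)cc1>>C[C@H:1]1[S:3][N:5]=[C:8](C(F)F)[N:2]1c1ccc(F)cc1`

`N#CC[C:8]#[N+:5][S-:3].C/[CH:1]=[N:2]/c1ccc(F)cc1>>C[C@H:1]1[S:3][N:5]=[C:8](CC#N)[N:2]1c1ccc(F)cc1`

The pair shown is made of two reactions of a single class: from left to right as drawn, a 1,3-dipolar cycloaddition of a nitrile sulfide to an imine each time.

In both the difluoromethyl member and the cyanomethyl member, the left-hand side holds the same imine: C1 carries a methyl group and a hydrogen and is double-bonded to N2, and N2 bears a phenyl ring with fluorine in the para position. Beside it stands a nitrile sulfide, the chain C8, N5, S3, with C8 triple-bonded to N5, a formal positive charge on N5 and a formal negative charge on S3. The right-hand side of each reaction is a single molecule built on a five-membered ring. Its ring atoms run C1, S3, N5, C8, N2. Two bonds stand there that the left-hand side lacks: C8-N2, a new bond between the nitrile sulfide carbon and the imine nitrogen, and S3-C1, a new bond between sulfur and the imine carbon. No drawn bond is lost. N2-C1 drops to a single bond, C8-N5 is drawn double on the right-hand side, and the two formal charges are gone.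

The changed group stands on C8. In the difluoromethyl member it is a carbon bearing two fluorine atoms and one hydrogen; in the cyanomethyl member it is a methylene carbon bearing a cyano group. On both sides of each reaction that carbon is bonded directly to C8, an atom whose bonds change, and the fluorine atoms and the cyano group sit one carbon away from C8. On the right-hand side C8 is a ring atom, and the group lies outside the ring.

The four numbers rest on the structures optimised at B3LYP-D3(BJ)/def2-SVP; the four reaction energies are electronic energies, computed for the gas phase; lower means more negative or less positive, and a lower member is named only where the two differ by more than 1.0 kcal/mol; a reaction energy is, for both members, the difference between the separate, relaxed molecules of the two sides, left-hand side subtracted from right-hand side.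

At B3LYP/def2-SVP, -37.4 kcal/mol is computed as the reaction energy of the difluoromethyl member, -35.8 kcal/mol as that of the cyanomethyl member: a difference of 1.6 kcal/mol, and the difluoromethyl member lies lower.

For the reaction energy at B3LYP-D3(BJ)/def2-SVP the calculation returns -47.7 kcal/mol for the difluoromethyl member and -47.3 kcal/mol for the cyanomethyl member; the two differ by 0.4 kcal/mol: too close to call.

On paper, the cyanomethyl member's reaction forwards and the difluoromethyl member's backwards add up to an exchange, whose energy is the cyanomethyl member's reaction energy less the difluoromethyl member's.

As the level changes, the difluoromethyl member's reaction energy shifts by -10.3 kcal/mol, the cyanomethyl member's by -11.5 kcal/mol; with its sign, the difference is +1.6 kcal/mol before and +0.4 kcal/mol after the change, 1.2 kcal/mol apart.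

For this class the count runs over 67 pairs, which draw on 56 reactions: this change of level shifts a reaction energy by 9.8 kcal/mol and the difference within a pair by 1.6 kcal/mol, median sizes; in eight pairs out of ten the difference changes by at most 2.1 kcal/mol; a lower member is named at B3LYP/def2-SVP in 47 pairs; at B3LYP-D3(BJ)/def2-SVP that member stays lower in 39, gives way in 1, and the call is too close in 7; this pair was itself counted.

In the case of one more pair from this class, the difference at B3LYP/def2-SVP serves as the estimate at B3LYP-D3(BJ)/def2-SVP, to within 2.1 kcal/mol eight times out of ten; the lower member stays the lower in 39 of 47 pairs that can be ranked; one reaction energy alone shifts by 9.8 kcal/mol in the median, at least double the 1.6 kcal/mol of a difference; the 2.1 kcal/mol reflects how the differences scatter, not how accurate either level is.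

For this pair the rule is off by 1.2 kcal/mol, a miss within the 2.1 kcal/mol that covers eight pairs in ten; the ranking that can be given at B3LYP/def2-SVP, with the difluoromethyl member lower, is too close to call at B3LYP-D3(BJ)/def2-SVP.

How often such an estimate holds was counted on some computed cases of the class; for further cases it may hold less often.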